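`C=C/[CH:6]=[N+:8](/C)[O-:4].FC[C:2]#[CH:3]>>C=C[C@@H:6]1[N:8](C)[O:4][CH:3]=[C:2]1CF`

`C=C/[CH:6]=[N+:8](/C)[O-:4].FC(F)(F)OC[C:2]#[CH:3]>>C=C[C@H:6]1[N:8](C)[O:4][CH:3]=[C:2]1COC(F)(F)F`

The two reactions shown share their class: either one, taken from left to right as drawn, is a 1,3-dipolar cycloaddition of a nitrone to an alkyne.

Apart from the configuration drawn at C6 in the products, which is arbitrary as each reaction gives both enantiomers, the single change between the two drawings is one group on the methylene carbon of the alkyne: a fluoro group in the fluoro member, a trifluoromethoxy group in the trifluoromethoxy member. The left-hand side of each reaction holds two separate molecules, the nitrone and the alkyne. In the nitrone, C6 is double-bonded to N8, N8 carries a positive formal charge and O4 a negative one. In the alkyne, C2 and C3 share a triple bond, and C3 is the terminal carbon. The right-hand side of each reaction is one molecule, with a five-membered ring running C6, N8, O4, C3, C2 and back to C6. Two new bonds appear there, the same in both members: C6-C2 forms and O4-C3 forms. C6-N8 drops to a single bond, C2-C3 is now a double bond, and the formal charges on N8 and O4 are gone. On the left-hand side the methylene carbon is bonded to C2 of the alkyne, and on the right-hand side to C2 of the ring. The changed group therefore sits two bonds away from C2 on both sides, on no atom whose bonds change.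

Neither the kind of energy nor the medium changes: each number is an electronic reaction energy in the gas phase; for both members the reaction energy is taken between the separate, relaxed molecules of the two sides, right-hand side less left-hand side; two reaction energies within 1.0 kcal/mol of each other are too close to call; otherwise the more negative one is named as the lower; the same structures, those optimised at B3LYP-D3(BJ)/def2-SVP, are used at both levels.

The reaction energies at M06-2X/def2-TZVP are -44.9 kcal/mol (the fluoro member) and -46.1 kcal/mol (the trifluoromethoxy member); the difference comes to 1.2 kcal/mol, and the lower value belongs to the trifluoromethoxy member.

At ωB97M-V/def2-TZVP, -48.3 kcal/mol is computed as the reaction energy of the fluoro member, -49.8 kcal/mol as that of the trifluoromethoxy member: the trifluoromethoxy member is lower in reaction energy by 1.5 kcal/mol.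

Subtracting the fluoro member's reaction energy from the trifluoromethoxy member's gives the energy of a formal exchange: the trifluoromethoxy member's reaction forwards, the fluoro member's backwards.

On going from M06-2X/def2-TZVP to ωB97M-V/def2-TZVP the reaction energy of the fluoro member shifts by -3.4 kcal/mol, the one of the trifluoromethoxy member by -3.7 kcal/mol: the difference goes from -1.2 kcal/mol to -1.5 kcal/mol, a change of 0.3 kcal/mol.

Within the class (474 counted pairs from 451 reactions), the median sizes are 2.8 kcal/mol for the shift of a reaction energy and 0.3 kcal/mol for the change of a difference; in eight pairs out of ten the change stays at 0.6 kcal/mol or less; a lower member can be named at M06-2X/def2-TZVP in 319 pairs: at ωB97M-V/def2-TZVP the same member is lower in 298, the other in none, and the call is too close in 21; the pairs counted for the class include this pair.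

On a further pair from this class, no correction is applied: the difference at M06-2X/def2-TZVP is taken over at ωB97M-V/def2-TZVP, and eight times out of ten that misses by 0.6 kcal/mol or less; the ranking is kept in 298 of 319 ranked pairs; single reaction energies are shifted at least twice as much, 2.8 kcal/mol against 0.3 kcal/mol in the median; what is measured is the change of level, not the error of either level.

In this pair the difference changes by 0.3 kcal/mol, within the rule's 0.6 kcal/mol; the trifluoromethoxy member stays the lower member, at M06-2X/def2-TZVP and at ωB97M-V/def2-TZVP.

How often such an estimate holds was counted on some computed cases of the class; for further cases it may hold less often.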